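Which bonds have to be made and broken in `C[Se@@:3]([CH2:2][C:5]([N+](=O)[O-])=[CH2:4])=[O:9]>>C[Se:3][O:9][CH2:4][C:5]([N+](=O)[O-])=[CH2:2]`? C4-O9 has to form, and C2-Se3 has to break. The step drawn here, read from left to right, is a [2,3]-sigmatropic rearrangement of an allylic sulfoxide or selenoxide (the Mislow-Evans type).

Now take the reactant apart, beginning at the selenium. What does it carry? Se3 bears three groups: a methyl group, the oxygen O9 in a drawn double bond, and the methylene carbon C2. The structure also marks Se3 as a stereocentre. From C2 the chain runs to C5, and C5 is joined by a double bond to C4, a methylene end. What else sits on the chain? C5, its middle carbon, bears a nitro group, drawn with a positive nitrogen and a negative oxygen. C2 and C4 carry hydrogens beyond the bonds named here. The reactant, as drawn, holds no ring.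

Where does the selenium-oxygen unit touch the chain? At its two ends: Se3 is bonded to C2 on the left of the arrow, and O9 is bonded to C4 on the right. Three further bonds change their order. C5-C2 rises to a double bond, C4-C5 drops to a single bond, and Se3-O9 drops to a single bond. At the saddle point the reacting atoms Se3, C2, C5, C4 and O9 form a ring of five atoms.

What is new in the product? C4 now bears O9 and is a methylene group inside an open chain, C2 is the methylene end of the double bond, and Se3 holds just its methyl group and O9.

Both barriers are electronic energies in the gas phase, counted from the reactant at its lowest located minimum, on geometries from B3LYP-D3(BJ)/def2-SVP. 6.0 kcal/mol at B3LYP-D3(BJ)/def2-SVP, 8.6 kcal/mol at B3LYP-D3(BJ)/def2-TZVP: this step's barrier moves by +2.6 kcal/mol between the two. Eight of ten of the 114 steps of its class computed alike show a move between +2.4 kcal/mol and +7.3 kcal/mol, with a median of +5.9 kcal/mol: this step lies inside that span. In eight of ten or more of these steps the class's median, added to the barrier at B3LYP-D3(BJ)/def2-SVP, gave the barrier at B3LYP-D3(BJ)/def2-TZVP to within 3.5 kcal/mol: on a next step of the class computed alike allow for that much. This step's own sum, 11.9 kcal/mol, misses its barrier at B3LYP-D3(BJ)/def2-TZVP by 3.3 kcal/mol: within the allowance; with nothing added the two barriers lie 2.6 kcal/mol apart; this step is one of the 114 steps counted.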